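The forecaster could see the structures, the two bonds that change, the level and the medium, and it could see no number of the calculation. Here is the reaction as drawn: `n1c(-c2cc(ccc2)C(Nc2ccc(cc2)C(C)C)=O)c2c(n1[C@@H]1CCCN(C1)C(/C=C/C[N:4](C)CCC[CH2:6][Br:7])=O)ncnc2N>>c1c(cccc1C(Nc1ccc(C(C)C)cc1)=O)-c1nn(c2c1c(N)ncn2)[C@H]1CN(CCC1)C(/C=C/C[N+:4]1(C)[CH2:6]CCC1)=O.[Br-:7]`. In kind, the step is a ring closure in which an amine displaces bromide from its own chain.

What does the drawing tell you? N4 bears a methyl group, a methylene group that links it to the alkene of the amide arm, and a chain of four carbons. C6 is the last carbon of that chain, and it carries Br7. N4-C6 forms and C6-Br7 breaks. The drawn product has a new five-membered ring with a positive charge on its nitrogen, and bromide stands apart as an anion.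

What would you expect from that alone? The forecaster reasoned that charge would separate in this step, and that nothing in the gas phase would stabilise it. It thought the carbon-bromine bond would have to stretch far before the new bond paid for those charges. The forecaster judged bromide a good leaving group and C6 an open primary carbon. It thought N4 fairly nucleophilic, though the acrylamide unit should lower its basicity slightly. The forecaster thought the closure of a five-membered ring favourable in proximity, and it reasoned that folding the chain would cost some free energy. From all this the forecaster concluded that the transition state would lie late, with the new bond well formed. It guessed a figure for the barrier and a length for each of the two bonds at the transition state.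

Now to the calculation. Both energies and geometries rest on a neural network potential named OrbMol v2. Counting starts at the reactant-side minimum, with gas-phase free energy (Grimme's treatment of low modes, 1 atm and 298 K).

How high is this step? The calculation yields a barrier that comes to 21.8 kcal/mol. The blind forecast of 22.0 kcal/mol for the barrier lies 0.2 kcal/mol over the calculated value. The barrier belongs to a single initial conformer.

And the energy of the products? The step comes with a -4.8 kcal/mol reaction energy from the first minimum to the last, the products lying together as an ion pair.

Now the geometry. Begin with the breaking bond, where the calculation finds C6-Br7 of length 1.95 Å at the reactant end of the path and C6-Br7 measuring 2.46 Å at the saddle point. The guess of 2.55 Å for C6-Br7 is 0.09 Å longer than the calculated value.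

How much bonding remains there? GFN2-xTB provided the bond orders, of Wiberg's kind. The transition state carries a bond order of 0.58 for C6-Br7 at the saddle point.

Turn to the forming bond. In the same structure you find a bond order of 0.30 for N4-C6. By these bond orders, the transition state lies earlier than forecast, with the new bond less well formed. Its geometry has N4-C6 of length 2.09 Å in the transition structure, set beside an N4-C6 length of 1.51 Å at the path's product end. The blind forecast of 2.05 Å for N4-C6 at the transition state is 0.04 Å shorter than the calculated value. The potential imitates ωB97M-V in def2-TZVPD.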